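Start at the reactant end of the path, where no bond has started to change and the molecule is still an open chain, with a ketene at one end and a vinyl group at the other. The reaction, with labels on the reacting atoms, runs `COC/[C:8]([CH:2]=[CH2:3])=[CH:7]/[C:9](C)=[C:6]=O>>COC[C:8]1=[CH:2][CH2:3][C:6](=O)[C:9](C)=[CH:7]1`. As drawn, from left to right, this step is a six-electron ring closure of a dienylketene to a cyclohexa-2,4-dienone.

Walk along the open chain of the reactant. C3 is the bare methylene end of the vinyl group, doubly bonded to C2, and C2 carries one hydrogen. C2 is attached to C8, the branch point of the molecule. C8 bears the methoxymethyl group and is doubly bonded to C7. C7 carries one hydrogen and is attached to C9. C9 bears a methyl group and is doubly bonded to C6, the ketene carbon, which also has its double bond to oxygen. That makes six carbons in a row from C3 to C6, with three carbon-carbon double bonds among them.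

Now the product. One bond on the drawing is new: C6-C3 forms, joining the two ends of that row, and no pair of atoms comes apart. The product is a six-membered ring of C8, C2, C3, C6, C9 and C7. The rest of the change is a shift of double bonds around that ring. C2-C3 drops to a single bond. C8-C2 rises to a double bond. C7-C8 drops to a single bond. C9-C7 rises to a double bond. C6-C9 drops to a single bond. C6 ends up as the carbon of a ring ketone, with its carbon-oxygen double bond still in place. C3 ends up as a ring methylene between C2 and C6, with its two hydrogens, and no hydrogen moves anywhere in this step.

What sits at the atoms that react? The new bond joins C3, which has hydrogens alone on it, to C6, which has the oxygen. Next to C6, on C9, stands the methyl group. Next to C3 is C2, with its hydrogen. The methoxymethyl group stands on C8, and C7, with its hydrogen, lies between C8 and C9. The methoxymethyl group and the methyl group come through the step unchanged as drawn.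

Counted from the minimum at the reactant end of the path, the energies are electronic, at B3LYP-D3(BJ)/def2-SVP in the gas phase; how far a bond has come is measured by the share made of its change in Wiberg bond order from end to end of the path. The step has a barrier of 6.7 kcal/mol and a reaction energy of -33.6 kcal/mol. The saddle point in numbers: C6-C3 2.23 Å (bond order 0.27). The 176 steps of its class, computed alike, have a median of 26% for how far the forming bond has come at the saddle point, and eight of ten lie between 24% and 29%; here it is 26%: this step lies inside that span. Of these steps the half with a reaction energy of -29.4 kcal/mol or under has its saddle points at a median of 25%, the other half at 28%: in this class the bonds have come less far at the saddle points of the more downhill steps; this step is of the more downhill half. Its class beside two others computed alike, in the order of their median reaction energies; each gives that median and the median of how far the bonds have come at the saddle points: a 1,3-dipolar cycloaddition of a nitrile oxide to an alkyne, 158 steps: -76.0 kcal/mol, 18%; this step's class, 176 steps: -29.4 kcal/mol, 26%; a [2+2] cycloreversion of a beta-lactone to a ketene and a carbonyl compound, 167 steps: +25.3 kcal/mol, 62%. A next step of this step's class has 3 points to allow for around the class's median: eight of ten or more of its steps keep within that; less far the more downhill that next step is.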